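Read the groups on the reacting atoms off the drawing: `C[Si-:2](C)[S@H+:7]CCc1ccc(Br)cc1>>C[SiH:2](C)[S:7]CCc1ccc(Br)cc1`. What sits at the reacting centre? On the left, Si2 bears two methyl groups and a formal negative charge. Its neighbour S7 bears H7, a formal positive charge and a two-carbon chain, and that chain ends at a benzene ring with a bromine para to it. As drawn, from left to right, this step is a shift of a hydrogen from sulfur to silicon in the Lewis adduct of a silylene with a single thiol molecule, the second half of the insertion into the S-H bond, computed in the gas phase. How many bonds does each atom have in the reactant? You count three at Si2, two to methyl carbons and one to S7, and three at S7, to Si2, to H7 and to the chain. Which bonds change? Si2-H7 forms and S7-H7 breaks, and H7 passes from S7 to Si2. What do you see on the right? The product is a neutral molecule with four bonds at Si2, to the two methyl carbons, H7 and S7, and two bonds at S7, to Si2 and the chain. Every barrier is taken from the reactant at its lowest located minimum; nothing was optimised in a solvent model: the gas-phase geometries are kept, and the energy in such a model is computed on them as they are; the level is B3LYP-D3(BJ)/def2-SVP throughout, and the kind of energy is electronic. This step's barrier is 9.2 kcal/mol in the gas phase and 10.4 kcal/mol in a conductor-like polarizable continuum model of toluene; that makes a shift of +1.2 kcal/mol. In the class as counted, 141 steps, the median of the shifts is +2.0 kcal/mol, and +1.5 kcal/mol to +2.4 kcal/mol is the span of eight in ten; this step, itself counted, lies below that span. Where a further step of this class comes in, the barrier in the conductor-like model of toluene is estimated as the one in the gas phase plus 2.0 kcal/mol, the margin being 0.5 kcal/mol, the farthest that the span runs from its median; the margin tells how well the one medium's barrier can stand in for the other's, nothing on the continuum model's accuracy. With this step's own numbers the rule reads 9.2 kcal/mol plus 2.0 kcal/mol, or 11.2 kcal/mol, while the conductor-like model of toluene gives 10.4 kcal/mol, and that leaves 0.8 kcal/mol, outside the margin; without the 2.0 kcal/mol of the rule the gap is 1.2 kcal/mol.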